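Student: If I look only at the drawn structures of this ether losing methane, how high would the barrier be, and what would the transition state look like?

Tutor: Let me begin where a forecaster began who had nothing but the structures. The forecaster thought of the step as a fragmentation in which a methyl group leaves with a hydrogen taken from the other side of the oxygen. The forecaster reasoned that the organic product carries a positive oxygen next to a negative carbon and should therefore be poorly stabilised. It reasoned that the leaving methyl carbon would be a poor acceptor for the hydrogen, and, mistakenly, that the carbon giving up the hydrogen would have no neighbouring group to spread its charge; in fact the product is a carbonyl ylide, in which that charge is shared with the carbon across the oxygen. The forecaster concluded that nothing in the molecule would ease the cost, so the barrier should be that of an uncatalysed gas-phase elimination giving charge-separated fragments. The forecaster argued that a product lying so high should lend its look to the transition state. It pictured the carbon-carbon bond as largely broken there, and it pictured the hydrogen as already stretched away from its old carbon. The transition state was expected to be late.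

Now the structures themselves, so that the labels are clear. The reactant is `C[CH:3]([O:1][CH3:6])[CH3:5]`. C3 is the central carbon of the isopropyl group, bonded to O1, and C5 is one of its methyl groups. C6 is the methoxy carbon, and H6 is one of its hydrogens. In the step C3-C5 breaks, C6-H6 breaks, and C5-H6 forms, which gives methane, `[CH4:5]`, and the fragment `C[CH:3]=[O+:1][CH2-:6]`. In that fragment the drawing has a double bond between O1 and C3, a positive charge on O1 and a negative charge on C6.

Take the geometry next. The carbon-carbon bond starts with a C3-C5 distance of 1.53 Å at the reactant end of the path, and the optimised saddle point has a C3-C5 distance of 2.42 Å at the transition state. On this length, the forecast of 2.35 Å for C3-C5 is 0.07 Å shorter than the calculated value and counts as a hit. The hydrogen's old bond begins with a C6-H6 distance of 1.11 Å at the reactant end of the path and reaches a C6-H6 distance of 1.44 Å at the transition state. The forecast of 1.45 Å for C6-H6 is 0.01 Å longer than the calculated value and counts as a hit. For the place of H6 between its two carbons, C5-H6 at the transition state, 1.36 Å, is shorter than C6-H6, 1.44 Å. The motion across the saddle point belongs to a single imaginary frequency of 1431i cm-1.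

To ask how far each bond has changed we need a convention: the charges are IAO charges and the bond orders are of Wiberg's kind, in the IAO basis, at B3LYP-D3(BJ)/def2-SVP. For the hydrogen's new bond, C5-H6 has covered 54% of the way to its product bond order at the transition state, and for its old one, C6-H6 has covered 54% of the way to its product bond order. For the carbon-carbon bond, C3-C5 has covered 67% of the way to its product bond order. The bond from oxygen to C3 shows a bond order of 1.27 for O1-C3. Over the set, on average the three forming and breaking bonds stand at 58% of their change in bond order. As to where the saddle point stands on the path, the blind forecast that the transition state would be late does not hold: this is a central transition state.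

That leaves the height. A word on the energies: the level is ωB97M-V/def2-TZVP//B3LYP-D3(BJ)/def2-SVP in the gas phase and the energies are given in electronic energy, unless something else is named; a barrier is counted from the minimum at the reactant end of the path. The product side is reached with a reaction energy of 75.8 kcal/mol in electronic energy between the minima at the two ends of the path at ωB97M-V/def2-TZVP//B3LYP-D3(BJ)/def2-SVP in the gas phase. The geometry's own method yields a barrier in electronic energy above the minimum at the reactant end of the path at B3LYP-D3(BJ)/def2-SVP in the gas phase that comes to 86.9 kcal/mol. A second functional on the same geometries returns a barrier in electronic energy above the minimum at the reactant end of the path at M06-2X/def2-TZVP//B3LYP-D3(BJ)/def2-SVP in the gas phase that comes to 94.7 kcal/mol. The reference method arrives at a barrier in electronic energy above the minimum at the reactant end of the path at ωB97M-V/def2-TZVP//B3LYP-D3(BJ)/def2-SVP in the gas phase that comes to 94.8 kcal/mol. Against that number, the blind forecast of 88.0 kcal/mol for the barrier in electronic energy above the minimum at the reactant end of the path at ωB97M-V/def2-TZVP//B3LYP-D3(BJ)/def2-SVP in the gas phase lies 6.8 kcal/mol under the calculated value.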